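The methyl member: `C[N:3]=[N+:2]=[N-:5].Fc1cccc([C:8]#[CH:4])c1>>C[n:3]1[n:2][n:5][cH:4][c:8]1-c1cccc(F)c1`

The methoxymethyl member: `COC[N:3]=[N+:2]=[N-:5].Fc1cccc([C:8]#[CH:4])c1>>COC[n:3]1[n:2][n:5][cH:4][c:8]1-c1cccc(F)c1`

One class holds both reactions shown: taken from left to right as drawn, either one is a 1,3-dipolar cycloaddition of an azide to an alkyne.

What stays the same: the methyl member and the methoxymethyl member start from one and the same alkyne, a benzene ring with fluorine on one ring carbon and the alkyne unit on another, with a single ring carbon between those two. C8 is the alkyne carbon on the benzene ring; C4 is the end carbon, carrying hydrogen. The other molecule on each left-hand side is an azide, a chain of N3, N2 and N5, drawn with a plus charge on N2 and a minus charge on N5. Each right-hand side is one molecule, a triazole: a five-membered ring of N3, N2, N5, C4 and C8, drawn with no formal charges.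

Bonds, for both members at once: the right-hand side has N3-C8 and N5-C4, which the left-hand side lacks, and these close the ring. No pair of atoms bonded on the left-hand side comes apart. What is gone is the drawn triple bond C8-C4, now a ring bond, and the double bond N3-N2, which drops to a single bond.

The one change is the group on N3: methyl in the methyl member, methoxymethyl in the methoxymethyl member. On each side it sits directly on an atom whose bonds change: on the azide end N3 at the left, on ring atom N3 at the right, next to C8 with its fluorophenyl ring. In the methoxymethyl member, a methylene carbon is the atom on N3; the oxygen and its methyl lie beyond it, two and three bonds from N3.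

One definition serves both members: right-hand side less left-hand side, taken between the separate, relaxed molecules of the two sides; lower means further towards the negative; at 1.0 kcal/mol or less apart, two reaction energies are too close to call; at neither level is a structure relaxed again: reactants and products stand as optimised at B3LYP-D3(BJ)/def2-SVP; gas phase and electronic energy are common to the four reaction energies.

The methyl member's reaction energy at B3LYP-D3(BJ)/def2-SVP amounts to -74.2 kcal/mol, the methoxymethyl member's to -76.0 kcal/mol; the two differ by 1.8 kcal/mol, with the methoxymethyl member the lower.

Taken at ωB97M-V/def2-TZVP, the reaction energy is -74.5 kcal/mol in the methyl member's case and -74.9 kcal/mol in the methoxymethyl member's; the two differ by 0.4 kcal/mol: too close to call.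

The difference, the methoxymethyl member's reaction energy less the methyl member's, is itself a reaction energy: that of a formal exchange, the methoxymethyl member's reaction run forwards and the methyl member's run backwards.

From B3LYP-D3(BJ)/def2-SVP to ωB97M-V/def2-TZVP, -0.3 kcal/mol is the shift of the methyl member's reaction energy and +1.1 kcal/mol that of the methoxymethyl member's; that takes the difference from -1.8 kcal/mol to -0.4 kcal/mol: a change of 1.4 kcal/mol.

The count for this class covers 420 pairs built from 327 reactions: signs aside, the median is 0.6 kcal/mol for a reaction energy's shift and 0.4 kcal/mol for a difference's change, and 0.8 kcal/mol bounds the change in eight pairs out of ten; ranking is possible at B3LYP-D3(BJ)/def2-SVP for 264 pairs: at ωB97M-V/def2-TZVP the ranking comes out the same in 237, opposite in none, too close to call in 27; this pair is part of that count.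

For one more pair from the class, estimate the difference at ωB97M-V/def2-TZVP by the one at B3LYP-D3(BJ)/def2-SVP; eight times out of ten the two lie within 0.8 kcal/mol; of the 264 ranked pairs the ranking survives in 237; for a single reaction energy the median shift is 0.6 kcal/mol, above the difference's 0.4 kcal/mol yet under two times that; the 0.8 kcal/mol reflects how the differences scatter, not how accurate either level is.

Held against that rule, this pair's difference changes by 1.4 kcal/mol, outside the rule's 0.8 kcal/mol; at B3LYP-D3(BJ)/def2-SVP the lower reaction energy belongs to the methoxymethyl member; at ωB97M-V/def2-TZVP the call is too close.

How often such an estimate holds was counted on some computed cases of the class; for further cases it may hold less often.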